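Let us begin with what the forecaster could see: the two structures and the bonds that change, and no number of the calculation at all. You get the same view, so here is the step as drawn: `Fc1cc(F)cc([C:5]([CH:7]=[C:8]=[O:10])=[O:2])c1.C[C:4](C(F)(F)F)=[O:9]>>C[C@@:4]1(C(F)(F)F)[O:2][C:5](c2cc(F)cc(F)c2)=[CH:7][C:8](=[O:10])[O:9]1`. The step drawn here, read from left to right, is a [4+2] cycloaddition of an alpha-oxoketene with a carbonyl compound to a 1,3-dioxin-4-one. Partner A is `[O:10]=[C:8]=[CH:7][C:5](=[O:2])c1cc(F)cc(F)c1`, which bears O2, C5, C7, C8 and O10, and partner B is `C[C:4](=[O:9])C(F)(F)F`, which bears C4 and O9.

What can you read off the drawing? Two bonds form, O2-C4 and C8-O9. The product carries a six-membered ring. C5-C7 rises to a double bond, while O2-C5, C7-C8 and C4-O9 each drop to a single bond. C4 bears the methyl group and the trifluoromethyl group, and C5 bears the difluorophenyl ring.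

So what would somebody make of this with no computer at hand? The forecaster reasoned that O9 would attack the ketene carbon C8 and that O2 would attack the ketone carbon C4. It expected C8-O9 to be the shorter of the two contacts at the transition state, because it thought the ketene carbon the more exposed electrophile. The trifluoromethyl group should make C4 strongly electrophilic and should bring the O2-C4 contact along, while the difluorophenyl ring should reduce the donor ability of O2. The forecaster concluded that these opposing effects would settle the height of the barrier above the complex. It concluded that one bond would be well advanced and the other only partly formed, and that the transition state would lie midway along the path.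

Now open the calculation and start with the geometry. Where do the two new contacts stand at the saddle point? The optimised structure has O2-C4 measuring 2.12 Å at the transition state. The forecast of 2.15 Å for O2-C4 was 0.03 Å too long, which counts as a hit. Now look at the other contact, with C8-O9 measuring 2.07 Å. The forecast of 1.85 Å for C8-O9 was 0.22 Å too short. Set side by side, C8-O9 at the transition state, 2.07 Å, is shorter than O2-C4, 2.12 Å. For a yardstick, go to the finished ring, which has O2-C4 measuring 1.42 Å at the product end of the path and C8-O9 measuring 1.39 Å.

You will want a second gauge beside the lengths. Bond orders are Wiberg bond orders in the IAO basis and charges are IAO charges, at B3LYP-D3(BJ)/def2-SVP. The saddle point has O2-C4 with a bond order of 0.19 at the transition state and C8-O9 with a bond order of 0.21. Inside partner A you find C5-C7 with a bond order of 1.20, O2-C5 with a bond order of 1.58 and C7-C8 with a bond order of 1.45. Partner B, for its part, has C4-O9 with a bond order of 1.66. The two forming bonds have made 20% of their change in bond order on average. C8-O9 and O2-C4 are about equally far along at the transition state. For the pair, the calculation reports a synchronicity of 0.95 at the transition state. The two bonds are thus more evenly formed than in the forecast, which had one well advanced and the other only partly formed. And where on the path does that put the saddle point? The blind forecast that the transition state would be central does not hold: the saddle point is early.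

Now you can turn to the energies. What follows is electronic energy with zero-point energy at B3LYP-D3(BJ)/def2-TZVP on geometries from B3LYP-D3(BJ)/def2-SVP in the gas phase wherever nothing else is named, with each barrier counted from the complex of the two partners. What does it cost to bring each partner into its saddle-point shape? The electronic distortion energy of partner A at B3LYP-D3(BJ)/def2-SVP in the gas phase, 11.7 kcal/mol, is larger than that of partner B, 3.9 kcal/mol. Set against that cost, you have an electronic interaction energy of -18.0 kcal/mol between the two distorted partners at the transition state at B3LYP-D3(BJ)/def2-SVP in the gas phase. And how does the path end? Between its two ends the step has a reaction energy in electronic energy with zero-point energy between the minima at the two ends of the path at B3LYP-D3(BJ)/def2-TZVP//B3LYP-D3(BJ)/def2-SVP in the gas phase that comes to -12.8 kcal/mol.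

That leaves the climb itself. How high is it? In the calculation, the barrier in electronic energy with zero-point energy above the complex of the two partners in the gas phase, always with the saddle point and the minima on both sides as optimised at B3LYP-D3(BJ)/def2-SVP, comes to 9.2 kcal/mol at B3LYP-D3(BJ)/def2-SVP, 7.9 kcal/mol at PBE0-D3(BJ)/def2-SVP, 9.3 kcal/mol at PBE0-D3(BJ)/def2-TZVP, 13.5 kcal/mol at ωB97X-D/def2-TZVP and 10.6 kcal/mol at B3LYP-D3(BJ)/def2-TZVP. The blind forecast of 13.0 kcal/mol for the barrier in electronic energy with zero-point energy above the complex of the two partners at B3LYP-D3(BJ)/def2-TZVP//B3LYP-D3(BJ)/def2-SVP in the gas phase was 2.4 kcal/mol too high.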